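`COC[C@H:1](C)[C:2](=O)[N:3]=[N+:4]=[N-:8]>>COC[C@H:1](C)[N:3]=[C:2]=O.[N:4]#[N:8]`

`CC(C)C[C@@H:1](C)[C:2](=O)[N:3]=[N+:4]=[N-:8]>>CC(C)C[C@@H:1](C)[N:3]=[C:2]=O.[N:4]#[N:8]`

Each of the two reactions drawn here, read from left to right, is a Curtius rearrangement.

The methoxymethyl member and the isobutyl member share the same reacting core: each begins as an acyl azide and each ends as an isocyanate and dinitrogen. In both reactants, the carbonyl carbon C2 is joined by a single bond to C1 and by another to N3, the inner nitrogen of the azide chain N3, N4, N8. C1 is a stereocentre that also bears one hydrogen and a methyl group. The bond changes are common to both members: C1-N3 forms, C1-C2 breaks and N3-N4 breaks. C2-N3 rises to a double bond, and C2 keeps its oxygen, which gives the isocyanate unit on C1, with N3 now the atom attached there. N4-N8 rises to a triple bond, and N4 and N8 leave as dinitrogen, identical for the two members. The one group that is changed is the remaining substituent on C1, the atom that gains one bond and loses another. The methoxymethyl member carries there a methylene carbon linked through an ether oxygen to a methyl group; the isobutyl member carries a methylene carbon linked to a carbon with two methyl groups. This group stands directly on a reacting atom, and none of its own bonds is drawn as changing.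

A barrier means, for both members, the height above the reactant at its lowest located minimum; the energies at both levels rest on the geometries optimised at B3LYP-D3(BJ)/def2-SVP; the kind of energy and the medium stay the same throughout: electronic energy, in the gas phase; which barrier is the lower is said only for gaps over 1.0 kcal/mol.

The methoxymethyl member comes to a barrier of 35.7 kcal/mol at B3LYP-D3(BJ)/def2-SVP, the isobutyl member to one of 33.7 kcal/mol; the isobutyl member's is the lower by 2.0 kcal/mol.

At B3LYP-D3(BJ)/def2-TZVP the calculation gives 30.1 kcal/mol for the methoxymethyl member and 28.3 kcal/mol for the isobutyl member; the isobutyl member's is the lower by 1.8 kcal/mol.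

Going from B3LYP-D3(BJ)/def2-SVP to B3LYP-D3(BJ)/def2-TZVP, the barrier of the methoxymethyl member moves by -5.6 kcal/mol, that of the isobutyl member by -5.4 kcal/mol; with its sign, as the isobutyl member's barrier less the methoxymethyl member's, the gap reads -2.0 kcal/mol and then -1.8 kcal/mol: a move of 0.2 kcal/mol.

Among 297 counted pairs that 203 reactions of the class form, a single barrier moves by a median of 5.7 kcal/mol, the gap of a pair by a median of 0.2 kcal/mol, signs left aside; eight of ten gaps stay within 0.6 kcal/mol; among the 146 pairs with a called gap at B3LYP-D3(BJ)/def2-SVP the order is the same at B3LYP-D3(BJ)/def2-TZVP for 129, the other way round for none and too close to call for 17; this pair is among those counted.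

For a further pair of this class, take the gap at B3LYP-D3(BJ)/def2-SVP as the estimate of the gap at B3LYP-D3(BJ)/def2-TZVP, usually to within 0.6 kcal/mol; a barrier by itself moves by 5.7 kcal/mol in the median, at least twice as far as a gap (0.2 kcal/mol); these numbers are on the change of level alone, not on how true either level is.

With 0.2 kcal/mol, the move of this pair's gap lies within the allowance of 0.6 kcal/mol; the pair's order holds: the isobutyl member has the lower barrier at B3LYP-D3(BJ)/def2-SVP and at B3LYP-D3(BJ)/def2-TZVP.

How often such an estimate holds was counted on some computed cases of the class; for further cases it may hold less often.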